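`COC(=O)Oc1cccc([C:6]#[N+:7][S-:4])c1.[CH:2]#[CH:9]`

C6 carries a benzene ring, and that ring holds a methyl carbonate group through an oxygen atom, with one ring carbon lying between the two substituted positions. Next to C6 comes N7, which bears a formal plus charge, and then S4 at the end of the chain, which bears a formal minus charge. So C6, N7 and S4 make up a nitrile sulfide unit, with a triple bond drawn between C6 and N7 and a single bond drawn between N7 and S4. The partner is acetylene, whose carbons C2 and C9 each carry one hydrogen and no other group.

The reaction as drawn is `COC(=O)Oc1cccc([C:6]#[N+:7][S-:4])c1.[CH:2]#[CH:9]>>COC(=O)Oc1cccc(-[c:6]2[n:7][s:4][cH:9][cH:2]2)c1`.

Reading across the arrow, C6-C2 forms and S4-C9 forms, in the same step. N7 stays bonded to both C6 and S4, so the three atoms of the nitrile sulfide unit and the two acetylene carbons close up. The product is an isothiazole, a five-membered ring of three carbons, one nitrogen and one sulfur, with the nitrogen and sulfur bonded directly to each other. The formal charges on N7 and S4 are gone in the product as drawn. The two ends of acetylene carry the same groups, so either end can take either new bond and the same product results. The methyl carbonate group is drawn alike on both sides of the arrow. How high is the barrier for this ring closure?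

Energies are electronic, at B3LYP-D3(BJ)/def2-SVP; the barrier is counted from the complex of the two partners; each number in a solvent rests on single points at the gas-phase geometries and is set against the gas phase; 0.5 kcal/mol or less counts as about the same. That saddle point lies on the path where C6 joins C2 and S4 joins C9. For this closure the calculation finds a barrier of 14.0 kcal/mol in the gas phase. With the conductor-like model, acetonitrile raises the barrier by 0.6 kcal/mol; toluene raises it by 0.2 kcal/mol: the second counts as about the same as in the gas phase. With SMD, acetonitrile raises the barrier by 0.4 kcal/mol; toluene raises it by 0.4 kcal/mol: both count as about the same as in the gas phase. For each solvent the two continuum models, the conductor-like one and SMD, give barriers within 0.5 kcal/mol of each other. By charge is meant the IAO charge. As drawn, C6 is the carbon bearing the benzene ring, N7 and S4 are the nitrogen and sulfur of the nitrile sulfide unit, and C2 and C9 are the acetylene carbons; C6-C2 and S4-C9 form, while C6-N7 and C2-C9, triple on the left, are ring bonds on the right. At the transition state the labelled atoms bear about as much charge, signs aside, as at the reactant end of the path. In every 100 steps computed alike whose labelled atoms bear about as much charge, signs aside, at the transition state, acetonitrile in the conductor-like model lowers the barrier in 46, raises it in 18 and leaves it about the same in 36: this step belongs to the 18 with the higher barrier; in SMD acetonitrile leaves this step's barrier about the same.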